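In `FC(F)(F)[C:7]#[N+:1][O-:5]` the three-atom chain runs C7, N1, O5, with a trifluoromethyl group on C7 and a formal negative charge on the terminal O5. N1 carries the formal positive charge. In `CO[C:4]1=[CH:8]CCC1=O` the ring has five atoms, and its double bond joins C4 to C8. C4 bears a methoxy group and stands next to the ring carbonyl carbon, while C8 bears one hydrogen and stands next to a ring methylene. The chain has two different ends and the double bond has two different ends, so two products can be drawn.

Path 1 is `FC(F)(F)[C:7]#[N+:1][O-:5].CO[C:4]1=[CH:8]CCC1=O>>CO[C@:4]12C(=O)CC[C@H:8]1[O:5][N:1]=[C:7]2C(F)(F)F`: the new bonds are C7-C4 and O5-C8. Path 2 is `FC(F)(F)[C:7]#[N+:1][O-:5].CO[C:4]1=[CH:8]CCC1=O>>CO[C@:4]12C(=O)CC[C@H:8]1[C:7](C(F)(F)F)=[N:1][O:5]2`: the new bonds are C7-C8 and O5-C4. In each path two bonds form, C4-C8 drops to a single bond and C7-N1 drops from a triple to a double bond. At the transition state of either path the reacting atoms form a ring of five atoms. On path 1 the methoxy-bearing C4 ends up bonded to C7 and its trifluoromethyl group, and on path 2 it ends up bonded to O5.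

The forecaster reasoned that the trifluoromethyl group would leave C7 as the electrophilic end of the chain. It thought that the carbonyl would draw density from C4 (probably a mistake, since a conjugated carbonyl draws mainly from the far carbon, here C8) and that the methoxy oxygen would push density toward C8. On that reading C8 should pair with C7 and O5 should fall on C4. The forecaster argued that the small O5 should take the substituted C4 and that C7 should bond to the plain C8. It reasoned that these two biases would reinforce each other. The forecaster expected that path 2 would have the lower barrier and that the gap between the two would be clear.

What follows is electronic energy at ωB97M-V/def2-TZVP on geometries from B3LYP-D3(BJ)/def2-SVP in the gas phase wherever nothing else is named, with each barrier counted from the separated molecules. On the order of the two barriers, the blind forecast that path 2 would have the lower barrier holds: the barrier in electronic energy above the separated molecules at ωB97M-V/def2-TZVP//B3LYP-D3(BJ)/def2-SVP in the gas phase on path 1, 15.7 kcal/mol, is higher than that on path 2, 9.7 kcal/mol. The blind forecast of 4.0 kcal/mol for the gap by which path 2 would lie below the other, both barriers taken in electronic energy above the separated molecules at ωB97M-V/def2-TZVP//B3LYP-D3(BJ)/def2-SVP in the gas phase, came out 2.0 kcal/mol too small, which counts as a hit.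

What do the two transition states look like? Two bonds are in the making at each saddle point, and the questions are how far each has come and where the charge sits. For both paths, the charges are IAO charges and the bond orders are of Wiberg's kind, in the IAO basis, at B3LYP-D3(BJ)/def2-SVP. The transition state is early in both paths. Take path 1 now. C7-C4 stands at 27% of its change in bond order at the transition state of path 1, and O5-C8 stands at 30% of its change in bond order. At the transition state of path 1, O5-C8 and C7-C4 are about equally far along. Path 2 comes next. C7-C8 stands at 27% of its change in bond order at the transition state of path 2, and O5-C4 stands at 10% of its change in bond order. C7-C8 is further along than O5-C4 at the transition state of path 2.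

Path 2 is favoured over path 1, of the paths computed, and the barrier in electronic energy above the separated molecules at ωB97M-V/def2-TZVP//B3LYP-D3(BJ)/def2-SVP in the gas phase of path 1 lies 6.0 kcal/mol above that of path 2. A second pair of barriers stands beside these: the barrier in electronic energy above the separated molecules at B3LYP-D3(BJ)/def2-SVP in the gas phase on path 1, 8.6 kcal/mol, is higher than that on path 2, 1.7 kcal/mol. Across the two product sides, the reaction energy in electronic energy between the separate, relaxed molecules of the two sides at ωB97M-V/def2-TZVP//B3LYP-D3(BJ)/def2-SVP in the gas phase on path 1, -44.1 kcal/mol, is higher than that on path 2, -52.7 kcal/mol.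

The charges at the saddle points set the two paths side by side, atom by atom. At the former double bond, path 1 shows 0.14 e on C4 at the transition state of path 1 and -0.09 e on C8. Path 2 shows 0.17 e on C4 at the transition state of path 2 and -0.17 e on C8. At the carbon end of the chain, the charge on C7 at the transition state of path 1, -0.10 e, is more negative than that at the transition state of path 2, -0.05 e. At the oxygen end, the charge on O5 at the transition state of path 2, -0.32 e, is more negative than that at the transition state of path 1, -0.26 e. Does the charge on O5 at the transition state go along with the barrier here?

In this pair the lower barrier in electronic energy above the separated molecules at ωB97M-V/def2-TZVP//B3LYP-D3(BJ)/def2-SVP in the gas phase goes with the more negative charge on O5 at the transition state.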